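Which bonds have to be made and broken in `CO[CH:5]=[C:9]=O.CC(C)[CH:6]=[C:4]=O>>CO[C@H:5]1[C:9](=O)[C@H:6](C(C)C)[C:4]1=O`, what sits at the reacting atoms, and where does this step stand in its class when it is computed in two ways? The step drawn here, read from left to right, is a [2+2] cycloaddition of two ketenes to a cyclobutane-1,3-dione.

Two bonds have to be made, C5-C4 and C9-C6, and they link the two ketenes at both ends. No sigma bond has to be broken. What gives way is one double bond in each ketene: C5-C9 drops to a single bond, and C6-C4 drops to a single bond.

The left side holds two molecules. The first, `CO[CH:5]=[C:9]=O`, is methoxyketene: C5 carries one hydrogen and a methoxy group, bound through its oxygen, and C9 carries a doubly bound oxygen. The second, `CC(C)[CH:6]=[C:4]=O`, is isopropylketene: C6 carries one hydrogen and an isopropyl group, and C4 carries a doubly bound oxygen.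

The right side holds one molecule, `CO[C@H:5]1[C:9](=O)[C@H:6](C(C)C)[C:4]1=O`, with a four-membered ring of carbon atoms in the order C5, C9, C6, C4. Each new bond joins a substituent-bearing carbon of one ketene to the carbonyl carbon of the other. C9 and C4 stand opposite each other as the ring's two ketone carbons, and C5 and C6 stand opposite each other as its two stereocentres, each drawn with a defined configuration.

The two levels differ in how the energy is computed, not in the structures: the geometries are those of B3LYP-D3(BJ)/def2-SVP; reaction energies are differences between the separate, relaxed molecules of the two sides; the comparison is of electronic energies in the gas phase. At B3LYP-D3(BJ)/def2-SVP this step's reaction energy is -35.3 kcal/mol; at B3LYP-D3(BJ)/def2-TZVP it is -28.0 kcal/mol: the reaction energy shifts by +7.3 kcal/mol. Over 52 counted steps of this class, the median shift is +6.9 kcal/mol and eight of ten fall between +6.0 kcal/mol and +8.0 kcal/mol; this step, not one of those counted, lies inside that span. As to a further step of the class, add 6.9 kcal/mol to the value at B3LYP-D3(BJ)/def2-SVP, and the result estimates that step's reaction energy at B3LYP-D3(BJ)/def2-TZVP, with a margin of 1.1 kcal/mol, that span's farthest reach from its median; the margin is on the shift between the two levels alone, not on how accurate either level is. On this step: -35.3 kcal/mol plus 6.9 kcal/mol gives -28.4 kcal/mol, where B3LYP-D3(BJ)/def2-TZVP gives -28.0 kcal/mol, 0.4 kcal/mol away, inside the margin. With the geometries unchanged, a better level, ωB97M-V/def2-TZVP, gives this step a reaction energy of -34.6 kcal/mol.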